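The forecaster had the structures of the two molecules, the list of bonds that change, the level, the medium and the question; it had no number of the calculation. Partner A is `CN[CH:8]([OH:3])[CH2:4]O`, which bears H3, O3, C4 and C8, and partner B is `[CH2:6]=[NH:9]`, which bears C6 and N9. Read off the drawing, the step moves H3 from O3 to N9: H3-O3 breaks and N9-H3 forms. C4-C8 breaks, C4-C6 forms, C8-O3 rises to a double bond and C6-N9 drops to a single bond. The reacting atoms H3, O3, C8, C4, C6 and N9 form a ring of six atoms at the transition state.

How high should such a step stand? The forecaster pictured a concerted group transfer of the ene type, with electrons shifting around a closed loop. It reasoned that breaking a carbon-carbon sigma bond in such a loop would be costly. It expected the barrier to stand above those of simple hydrogen-transfer steps. The amide forming at C8 should keep the barrier below that of a thermal hydrocarbon retro-ene.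

What should the transition state look like? The forecaster expected C4-C8 to be stretched there yet still uncut. It expected H3-O3 to be lengthened, with H3 roughly midway between O3 and N9. The forecaster judged the bonds to be about equally made and broken, and it concluded that the transition state should lie near the centre of the path.

How high is the climb, then? What follows is electronic energy at ωB97M-V/def2-TZVP on geometries from B3LYP-D3(BJ)/def2-SVP in the gas phase wherever nothing else is named, with each barrier counted from the separated molecules. Keeping the structures of the saddle point and of the minima on both sides as B3LYP-D3(BJ)/def2-SVP gave them, the barrier in electronic energy above the separated molecules in the gas phase is 41.7 kcal/mol at B3LYP-D3(BJ)/def2-SVP, 54.4 kcal/mol at M06-2X/def2-TZVP and 55.6 kcal/mol at ωB97M-V/def2-TZVP. The blind forecast of 33.0 kcal/mol for the barrier in electronic energy above the separated molecules at ωB97M-V/def2-TZVP//B3LYP-D3(BJ)/def2-SVP in the gas phase came out 22.6 kcal/mol too low. Across the whole step the calculation gives a -25.1 kcal/mol reaction energy in electronic energy between the separate, relaxed molecules of the two sides at ωB97M-V/def2-TZVP//B3LYP-D3(BJ)/def2-SVP in the gas phase.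

Where does the cost sit? The 101.2 kcal/mol of electronic energy to distort partner A, the 3.9 kcal/mol of electronic energy to distort partner B and the electronic interaction energy of -63.4 kcal/mol between them add up to the barrier of 41.7 kcal/mol in electronic energy above the separated molecules at B3LYP-D3(BJ)/def2-SVP in the gas phase. Between the two partners, the electronic distortion energy of partner B at B3LYP-D3(BJ)/def2-SVP in the gas phase, 3.9 kcal/mol, is smaller than that of partner A, 101.2 kcal/mol. Which way do the frontier orbitals face? The gap from the HOMO of partner A to the LUMO of partner B at B3LYP-D3(BJ)/def2-SVP, 5.5 eV, is smaller than the gap from the HOMO of partner B to the LUMO of partner A at B3LYP-D3(BJ)/def2-SVP, 8.1 eV.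

Now the geometry. The optimised saddle point has a single imaginary frequency of 681i cm-1. The bond to be broken starts out as C4-C8 at 1.56 Å at the reactant end of the path, and the saddle point has C4-C8 at 2.12 Å at the transition state. The forecast of 2.05 Å for C4-C8 came out 0.07 Å too short, which counts as a hit. On the oxygen side of the moving hydrogen, the path opens with H3-O3 at 0.98 Å at the reactant end of the path and reaches H3-O3 at 1.42 Å at the transition state. The forecast of 1.25 Å for H3-O3 came out 0.17 Å too short. Of the stretching of the four forming and breaking bonds in the imaginary mode, H3-O3 makes up 56%.

And the bonds being made? The saddle point has N9-H3 at 1.12 Å at the transition state and C4-C6 at 2.53 Å. For comparison, the path closes with N9-H3 at 1.02 Å at the product end of the path and C4-C6 at 1.53 Å.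

By bond order is meant the Wiberg bond order in the IAO basis, by charge the IAO charge, at B3LYP-D3(BJ)/def2-SVP. How far has each bond come? Of the bonds being made, the saddle point carries a C4-C6 bond order of 0.22 at the transition state and an N9-H3 bond order of 0.63. Of the bonds being broken, it carries a C4-C8 bond order of 0.49 and an H3-O3 bond order of 0.26. In terms of progress, C4-C6 has covered 22% of the way to its product bond order, and N9-H3 has covered 65% of the way to its product bond order. Likewise, C4-C8 has covered 49% of the way to its product bond order, and H3-O3 has covered 67% of the way to its product bond order. On average the four forming and breaking bonds stand at 50% of their change in bond order. The blind forecast that the transition state would be central holds: this is a central transition state.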